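`CO[C@@:4]12[CH:1]=[CH:6][C@@H:7]([C:8](=O)[O:3]1)[C:11](C)=[CH:2]2>>CO[c:4]1[cH:1][cH:6][cH:7][c:11](C)[cH:2]1.O=[C:8]=[O:3]`

`CO[C@:4]12[CH:1]=[CH:6][C@H:7]([C:8](=O)[O:3]1)[C:11](C(F)(F)F)=[CH:2]2>>CO[c:4]1[cH:1][cH:6][cH:7][c:11](C(F)(F)F)[cH:2]1.O=[C:8]=[O:3]`

The pair shown is made of two reactions of a single class: each time, from left to right as drawn, a retro-Diels-Alder loss of carbon dioxide from the bicyclic adduct of a 2-pyrone and an alkyne.

Same in the methyl member and the trifluoromethyl member: one bicyclic molecule on the left-hand side, two molecules on the right-hand side, and the same two bonds gone. In the left-hand molecule the bridgeheads C4 and C7 are joined by three bridges: the alkene carbons C1 and C6, the alkene carbons C2 and C11, and the ester unit of O3 and C8. C4 carries a methoxy group. The right-hand side holds a benzene ring with that methoxy group, plus carbon dioxide, which is made of C8, O3 and the carbonyl oxygen on C8.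

C7-C8 and C4-O3 break. No bond appears between atoms that were unbonded on the left. O3-C8 rises to a double bond. The carbons C4, C1, C6, C7, C11 and C2 make up the benzene ring: C7-C6, C7-C11, C1-C4 and C4-C2 gain double-bond character, while C6-C1 and C11-C2, drawn double on the left, become bonds of the benzene ring.

The one group that changes stands on C11: a methyl group in the methyl member, a trifluoromethyl group in the trifluoromethyl member. On the left-hand side C11 is an alkene carbon bonded directly to C7, which puts the group next to an atom whose bond breaks, with C2 between C11 and C4. On the right-hand side the group is a ring substituent at C11, again next to C7 and with C2 between it and the methoxy-bearing C4.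

Reaction energies are ranked with their signs, the more negative being the lower, and not ranked at 1.0 kcal/mol or less apart; one definition serves both members: right-hand side less left-hand side, taken between the separate, relaxed molecules of the two sides; the four reaction energies are electronic energies, computed at B3LYP-D3(BJ)/def2-SVP; in the solvent model no structure is relaxed again: reactants and products stand as optimised in the gas phase.

In the gas phase, -44.8 kcal/mol is computed as the reaction energy of the methyl member, -47.6 kcal/mol as that of the trifluoromethyl member; the two differ by 2.8 kcal/mol, with the trifluoromethyl member the lower.

In a conductor-like polarizable continuum model of acetonitrile the reaction energy of the methyl member is -42.3 kcal/mol and that of the trifluoromethyl member -45.4 kcal/mol; the two differ by 3.1 kcal/mol, with the trifluoromethyl member the lower.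

On paper, the trifluoromethyl member's reaction forwards and the methyl member's backwards add up to an exchange, whose energy is the trifluoromethyl member's reaction energy less the methyl member's.

The step from the gas phase to the conductor-like model of acetonitrile changes the reaction energy of the methyl member by +2.5 kcal/mol and that of the trifluoromethyl member by +2.2 kcal/mol; the difference between the two changes by 0.3 kcal/mol, from -2.8 kcal/mol to -3.1 kcal/mol.

For 329 counted pairs from 247 reactions of the class, this change of medium shifts a reaction energy by 3.1 kcal/mol and the difference within a pair by 0.3 kcal/mol, median sizes; in eight pairs out of ten the difference changes by at most 0.5 kcal/mol; for the 250 pairs that can be ranked in the gas phase, the ranking in the conductor-like model of acetonitrile is the same in 237, reversed in none and too close to call in 13; this pair is one of the pairs counted for the class.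

Looking ahead to the next pair of this class, the difference in the gas phase serves as the estimate in the conductor-like model of acetonitrile, to within 0.5 kcal/mol eight times out of ten; the lower member stays the lower in 237 of 250 pairs that can be ranked; single reaction energies are shifted at least twice as much, 3.1 kcal/mol against 0.3 kcal/mol in the median; what is measured is the change of medium, not the error of the continuum model.

This pair: a change of 0.3 kcal/mol in the difference, within the 0.5 kcal/mol that covers eight pairs in ten; in the gas phase as in the conductor-like model of acetonitrile, the lower reaction energy belongs to the trifluoromethyl member.

How often such an estimate holds was counted on some computed cases of the class; for further cases it may hold less often.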